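`CO[CH2:6][C@@H:7](C#N)[O:4][CH:1]=[O:5]`

The formate group sits on C7 through O4, and C7 also carries a cyano group; the neighbouring C6 carries a methoxy group and the hydrogen H6. The reaction as drawn is `CO[CH2:6][C@@H:7](C#N)[O:4][CH:1]=[O:5]>>CO/[CH:6]=[CH:7]/C#N.[O:4]=[CH:1][OH:5]`. As drawn, from left to right, this step is an ester pyrolysis (syn elimination of an acid from a carboxylic or carbonic ester). The carbonyl oxygen O5 takes up H6: the H6-O5 bond forms, and the H6-C6 and C7-O4 bonds break. C6-C7 rises to a double bond, O4-C1 rises to a double bond and C1-O5 drops to a single bond. The reacting atoms form a ring of six atoms at the transition state.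

From the structures one would expect the proton transfer between carbon and oxygen and a partial separation of charge to carry the cost of the barrier. The forecaster reasoned that the methoxy group would make H6 slightly less acidic and that its lone pair would donate into the forming double bond. The forecaster thought that the cyano group would resist positive charge on C7 and that it would conjugate with the forming alkene. The forecaster concluded that the barrier would lie a little below that of an unsubstituted alkyl formate. For the overall balance, the forecaster reasoned that the carbon-oxygen and carbon-hydrogen single bonds lost would nearly cancel against the new carbon-carbon double bond and oxygen-hydrogen bond. It expected the push-pull conjugation of the product to tilt that balance slightly downhill.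

The setting, unless another is named: electronic energy, ωB97M-V/def2-TZVP//B3LYP-D3(BJ)/def2-SVP, the gas phase, with a barrier measured from the reactant at its lowest located minimum. The calculation gives a barrier of 55.5 kcal/mol at ωB97M-V/def2-TZVP//B3LYP-D3(BJ)/def2-SVP in the gas phase, in electronic energy, above the reactant at its lowest located minimum. The blind forecast of 40.0 kcal/mol for the barrier in electronic energy above the reactant at its lowest located minimum at ωB97M-V/def2-TZVP//B3LYP-D3(BJ)/def2-SVP in the gas phase turned out 15.5 kcal/mol too low. The count can also start from the end of the path itself, which yields a barrier of 53.4 kcal/mol at ωB97M-V/def2-TZVP//B3LYP-D3(BJ)/def2-SVP in the gas phase, in electronic energy, above the minimum at the reactant end of the path.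

The same structures can then be passed through other methods. With the saddle point and the minima on both sides kept as optimised at B3LYP-D3(BJ)/def2-SVP, the barrier in electronic energy above the reactant at its lowest located minimum in the gas phase comes to 49.3 kcal/mol at B3LYP-D3(BJ)/def2-SVP, 51.8 kcal/mol at B3LYP/6-31G(d), 55.7 kcal/mol at ωB97X-D/def2-SVP, 54.8 kcal/mol at ωB97X-D/def2-TZVP and 55.5 kcal/mol at ωB97M-V/def2-TZVP. Taken one at a time, going from B3LYP-D3(BJ)/def2-SVP to B3LYP/6-31G(d)//B3LYP-D3(BJ)/def2-SVP, in electronic energy in the gas phase, raises the barrier, counted from the reactant at its lowest located minimum, by 2.5 kcal/mol. Next, going from B3LYP-D3(BJ)/def2-SVP to ωB97X-D/def2-SVP//B3LYP-D3(BJ)/def2-SVP, in electronic energy in the gas phase, raises the barrier, counted from the reactant at its lowest located minimum, by 6.4 kcal/mol. Finally, going from B3LYP-D3(BJ)/def2-SVP to ωB97X-D/def2-TZVP//B3LYP-D3(BJ)/def2-SVP, in electronic energy in the gas phase, raises the barrier, counted from the reactant at its lowest located minimum, by 5.5 kcal/mol.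

The step leads to its products. The path ends on a 0.3 kcal/mol reaction energy at ωB97M-V/def2-TZVP//B3LYP-D3(BJ)/def2-SVP in the gas phase, in electronic energy, between the minima at the two ends of the path. The geometry's own method has a -2.1 kcal/mol reaction energy at B3LYP-D3(BJ)/def2-SVP in the gas phase, in electronic energy, between the minima at the two ends of the path. The last count is a 4.4 kcal/mol reaction energy at ωB97M-V/def2-TZVP//B3LYP-D3(BJ)/def2-SVP in the gas phase, in electronic energy, between the separate, relaxed molecules of the two sides. The blind forecast of -3.0 kcal/mol for the reaction energy in electronic energy between the separate, relaxed molecules of the two sides at ωB97M-V/def2-TZVP//B3LYP-D3(BJ)/def2-SVP in the gas phase turned out 7.4 kcal/mol too low.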